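Start with the groups at the reacting atoms, as drawn in `[H]/[N:8]=[C:6](\C)C[CH:3](O)[CH:4](C)[NH2:5]>>C[C:6]1([NH2:8])C[CH:3]1O.[H]/[N:5]=[CH:4]\C`. By its class are meant the steps of two public data sets, computed anew, that share its pattern of bonds formed, broken and changed in order between the same elements. The reactant `[H]/[N:8]=[C:6](\C)C[CH:3](O)[CH:4](C)[NH2:5]` is an open chain holding an imine group and a primary amino group. C6 is the imine carbon: it carries a methyl group, a double bond to N8, and a methylene group that links it to C3. N8 bears one hydrogen. C3 carries a hydroxyl group and one hydrogen, and it is bonded to C4. C4 carries a methyl group, one hydrogen and the amino nitrogen N5, which holds H5 and one further hydrogen. So the methylene group stands between C6 and C3, while C3 and C4 are neighbours, with oxygen on C3 and nitrogen on C4.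

In this step one molecule becomes two. C3-C4 breaks and C3-C6 forms. N5-H5 breaks and N8-H5 forms, so H5 passes from N5 to N8. C4-N5 rises to a double bond and C6-N8 drops to a single bond. At the saddle point the reacting atoms C3, C4, N5, H5, N8 and C6 form a ring of six atoms.

In `C[C:6]1([NH2:8])C[CH:3]1O`, C3-C6 closes a three-membered carbon ring: C6 now bears the methyl group and an amino group, and C3 bears the hydroxyl group. The other product, `[H]/[N:5]=[CH:4]\C`, is an imine: N5 bears one hydrogen, and C4 bears a methyl group and one hydrogen.

Geometries from B3LYP-D3(BJ)/def2-SVP; on them electronic energies in the gas phase, barriers from the minimum at the reactant end of the path. At B3LYP/def2-SVP this step's barrier is 71.2 kcal/mol, at B3LYP-D3(BJ)/def2-SVP 70.1 kcal/mol: a move by -1.1 kcal/mol. For that change the class's median is -0.8 kcal/mol over 42 steps computed alike; eight of ten lie between -2.1 kcal/mol and +0.1 kcal/mol; this step lies inside that span. For a next step of this class computed alike: add the class's median to the barrier at B3LYP/def2-SVP and allow for 1.3 kcal/mol: in eight of ten or more of these steps the sum lay that near the barrier at B3LYP-D3(BJ)/def2-SVP. On this step itself 71.2 kcal/mol with the median added gives 70.4 kcal/mol, 0.3 kcal/mol from the 70.1 kcal/mol at B3LYP-D3(BJ)/def2-SVP: within that allowance; with nothing added the two barriers lie 1.1 kcal/mol apart; this step is one of the 42 steps counted. On the same geometries the more reliable ωB97M-V/def2-TZVP gives this step a barrier of 80.2 kcal/mol.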